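`[CH2:7]=[O+:5][O-:3].c1coc([CH:9]=[CH2:8])c1`

What does replacing the 2-furyl group on C9 by a dimethylcarbamoyl group do to the addition of `C=[O+][O-]` across the carbon-carbon double bond of an alkene?

The 2-furyl member is drawn as `[CH2:7]=[O+:5][O-:3].c1coc([CH:9]=[CH2:8])c1>>c1coc([C@H:9]2[O:3][O:5][CH2:7][CH2:8]2)c1`. In `[CH2:7]=[O+:5][O-:3]` the terminal oxygen O3 carries the formal negative charge, the central oxygen O5 carries the formal positive charge, and C7 is a methylene carbon. The alkene `[CH2:8]=[CH:9]c1ccco1` has an unsubstituted methylene end at C8, and C9 carries the 2-furyl ring through the ring carbon next to the ring oxygen. In the other member, `[CH2:8]=[CH:9]C(=O)N(C)C`, C9 carries the carbonyl carbon of the dimethylcarbamoyl group, whose nitrogen bears two methyl groups. The varied group sits directly on a reacting atom. Two bonds form, C7-C8 and O3-C9, while C7-O5 drops to a single bond and C8-C9 drops to a single bond. The product `c1coc([C@@H]2CCOO2)c1` holds a five-membered ring with two adjacent oxygen atoms.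

From the structures one would expect the electron-rich 2-furyl ring to conjugate with the alkene and to narrow the frontier orbital gaps. The forecaster reasoned that the ring would also support developing positive character at C9. The forecaster thought the dimethylcarbamoyl group a moderate acceptor that would destabilise such character at C9. The forecaster concluded that the 2-furyl member would have the lower barrier, and it guessed the size of the gap between the two.

The level is ωB97M-V/def2-TZVP//B3LYP-D3(BJ)/def2-SVP in the gas phase and the energies are given in electronic energy, unless something else is named; a barrier is counted from the separated molecules. The blind forecast that the 2-furyl member would have the lower barrier does not hold: the barrier in electronic energy above the separated molecules at ωB97M-V/def2-TZVP//B3LYP-D3(BJ)/def2-SVP in the gas phase for the dimethylcarbamoyl member, -7.4 kcal/mol, is lower than that for the 2-furyl member, -3.3 kcal/mol. The blind forecast of 2.5 kcal/mol for the gap by which the 2-furyl member would lie below the other, both barriers taken in electronic energy above the separated molecules at ωB97M-V/def2-TZVP//B3LYP-D3(BJ)/def2-SVP in the gas phase, came out 6.6 kcal/mol too large. Passing from the dimethylcarbamoyl member to the 2-furyl member, the barrier in electronic energy above the separated molecules at ωB97M-V/def2-TZVP//B3LYP-D3(BJ)/def2-SVP in the gas phase of the 2-furyl member lies 4.1 kcal/mol above that of the dimethylcarbamoyl member.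

Now the transition states. In the calculation the transition state of the 2-furyl member is endo, and that of the dimethylcarbamoyl member is endo, with the amide carbonyl group s-cis to the reacting C8-C9 double bond. The forming bond that touches the varied group directly is O3-C9, and the next to ask about is C7-C8, on the methylene end. The bond orders are of Wiberg's kind, in the IAO basis, at B3LYP-D3(BJ)/def2-SVP. The two members are about the same in the mean share of their change in bond order that the two forming bonds have made, the share of its change in bond order that C7-C8 has made and the share of its change in bond order that O3-C9 has made, all at the transition state. The transition state is early in both members. On how evenly the two forming bonds change, the synchronicity at the transition state of the 2-furyl member, 0.74, is smaller than that at the transition state of the dimethylcarbamoyl member, 0.84. At the end of the step stands the ring, and here the reaction energy in electronic energy between the separate, relaxed molecules of the two sides at ωB97M-V/def2-TZVP//B3LYP-D3(BJ)/def2-SVP in the gas phase for the 2-furyl member, -68.1 kcal/mol, is higher than that for the dimethylcarbamoyl member, -72.0 kcal/mol. Last, for the same two barriers, the barrier in electronic energy above the separated molecules at B3LYP-D3(BJ)/def2-SVP in the gas phase for the 2-furyl member, -6.3 kcal/mol, is higher than that for the dimethylcarbamoyl member, -10.1 kcal/mol.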